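Notes to self on this step, starting from the drawings. The full change is `C[NH:8][N:1]=[O:5].N[CH2:9][CH2:4][OH:2]>>[O:2]=[CH2:4].C[NH:8][N@@H+:1]([O-:5])[CH2:9]N`. One partner is `C[NH:8][N:1]=[O:5]`: N1 is double-bonded to O5 and single-bonded to N8, and N8 carries a methyl group and a hydrogen. The other partner is `N[CH2:9][CH2:4][OH:2]`: a two-carbon chain, C9 bearing an amino group, C4 bearing the hydroxyl group made of O2 and H2. In the products, C4 and O2 leave as `C=O`, and everything else ends up in `C[NH:8][N@@H+:1]([O-:5])[CH2:9]N`, where N1 has four substituents and a formal positive charge while O5 has a formal negative charge.

Bond bookkeeping from the drawings. H2-N1 forms. C9-N1 forms. O2-H2 breaks. C4-C9 breaks. C4-O2 rises to a double bond, and N1-O5 drops to a single bond. Five of the named atoms form the ring of the transition state: N1, H2, O2, C4 and C9.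

What would one expect without numbers? The forecaster reasoned that N1 should need activating to accept carbon. It expected H2 to go over to N1 first, which should make N1 ready to take C9. The forecaster thought that the same transfer would leave O2 primed to collapse to the carbonyl group and push C9 out. The heavy-atom motion would then come afterwards, so the forecaster pictured a single transition state on a path with two recognisable stages. On cost, the forecaster argued that cutting a carbon-carbon bond and separating charge with no surroundings to help should be expensive, and that the new carbonyl group would pay back only part. From this it expected a late transition state and a very high barrier.

Now the calculation. Conventions: the level is B3LYP-D3(BJ)/def2-SVP in the gas phase and the energies are given in electronic energy, unless something else is named; a barrier is counted from the complex of the two partners; the bond orders are of Wiberg's kind, in the IAO basis.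

Walk the path from the reactant end. The thing to look at on the way up is where H2 stands between O2 and N1, and what distance separates C9 from C4 and from N1. 25% into the stretch of the path in which the bonds change, the electronic energy at B3LYP-D3(BJ)/def2-SVP in the gas phase stands at 60.5 kcal/mol above the complex of the two partners; H2-N1 is 1.46 Å long (bond order 0.26), C9-N1 is 2.55 Å long (0.04), O2-H2 is 1.03 Å long (0.61), C4-C9 is 2.12 Å long (0.78).

Where is the top? The transition state lies at 54% of the stretch of the path in which the bonds change. On its position: the blind forecast that the transition state would be late holds: judged by how far the bond changes have come, the transition state is late. At that point at the transition state, C4-C9 is further along than C9-N1, and at the transition state, O2-H2 and H2-N1 are about equally far along.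

Height of the top next. The climb comes out as a barrier of 78.9 kcal/mol in electronic energy above the complex of the two partners at B3LYP-D3(BJ)/def2-SVP in the gas phase. A single-point energy on the same geometry yields a barrier of 90.6 kcal/mol in electronic energy above the complex of the two partners at ωB97M-V/def2-TZVP//B3LYP-D3(BJ)/def2-SVP in the gas phase. The blind forecast of 50.0 kcal/mol for the barrier in electronic energy above the complex of the two partners at B3LYP-D3(BJ)/def2-SVP in the gas phase lies 28.9 kcal/mol under the calculated value.

Next question: which of the two new bonds to N1 moves when? For the proton, H2-N1 reaches half of its change at 30% of the stretch of the path in which the bonds change. For the carbon, C9-N1 reaches half of its change at 72% of that stretch. As for the sequence, the blind forecast that H2-N1 would change before C9-N1 along the path holds: along the path C9-N1 lags behind H2-N1. The two bonds to H2 are worth a line of their own: along the path O2-H2 and H2-N1 change together. For the cut in the chain, along the path C9-N1 lags behind C4-C9.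

Does that spread break the path into separate parts? The blind forecast that the path would run in two stages does not hold: along the path the bonds change in one stage.

Finally the product end of the stretch, where the point of interest is the distance between C9 and N1 and what remains between C4 and C9. 100% into the stretch of the path in which the bonds change, the electronic energy at B3LYP-D3(BJ)/def2-SVP in the gas phase stands at 65.0 kcal/mol above the complex of the two partners; H2-N1 is 1.03 Å long (bond order 0.81), C9-N1 is 1.77 Å long (0.69), O2-H2 is 1.79 Å long (0.06), C4-C9 is 2.97 Å long (0.02).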